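As drawn, `C1O[C@H:7]1[C@@H:6]1N[C@@H:1]1[CH3:4]>>C1O[C:7]1=[CH:6]N[CH:1]=[CH2:4].[H][H]` starts from one molecule, an aziridine with a methyl group on one ring carbon and an oxirane ring on the other. The bonds that change in this step: a hydrogen-hydrogen bond forms, a carbon-carbon bond breaks, two carbon-hydrogen bonds break and two carbon-carbon single bonds become double bonds; the members of its class, steps that start from one molecule, drawn from two public data sets and recomputed here, share this pattern. The sorting looks at the changing bonds and at which of them share an atom, at nothing beyond in the molecule; the members hold up to 8 non-hydrogen atoms. In the aziridine ring, C1 bears the methyl carbon C4 and C6 bears C7, the substituted carbon of the oxirane ring, whose other ring members are an oxygen and a methylene carbon. C1, C6 and C7 each carry one hydrogen. H4 is one of the three hydrogens on C4, and H7 is the hydrogen on C7; these two carbons stand at the ends of the chain C4, C1, C6, C7. C1-C6 is the carbon-carbon bond of the aziridine ring; it breaks, and the ring opens. C4-H4 and C7-H7 break, and the new bond H4-H7 forms. C4-C1 rises to a double bond, and C6-C7 rises to a double bond. At the saddle point the reacting atoms form a ring of six atoms: H4, C4, C1, C6, C7 and H7. The products are dihydrogen, `[H][H]`, and `[CH2:4]=[CH:1]N[CH:6]=[C:7]1CO1`, whose nitrogen now links a vinyl group, C1 with one hydrogen and C4 with two, to C6, which bears one hydrogen and is double-bonded to C7, an oxirane ring carbon that carries no hydrogen. In this class one molecule passes through the saddle point; its barriers here are measured from the minimum at the reactant end of the path, at B3LYP-D3(BJ)/def2-SVP, on that level's own geometries and harmonic frequencies, the gas ideal at 1 atm, 298.15 K. A Gibbs free energy of activation adds to the electronic barrier the changes in zero-point energy, thermal enthalpy and, times minus the temperature, entropy. For this step the calculation gives 79.9 kcal/mol in electronic energy and 73.7 kcal/mol in free energy: its correction is -6.2 kcal/mol. Counted over 32 of the class's steps, the correction has a median of -7.0 kcal/mol; the middle four fifths reach from -8.3 kcal/mol to -5.2 kcal/mol; the step told here lies inside that range. On a further step of the class take 7.0 kcal/mol off the electronic barrier and keep a margin of 1.8 kcal/mol: that held in at least four of five counted steps. Tried on this step: 79.9 kcal/mol with 7.0 kcal/mol taken off comes to 72.9 kcal/mol; the calculation gives 73.7 kcal/mol: 0.8 kcal/mol off, inside the margin. B3LYP-D3(BJ)/def2-SVP puts this step's electronic barrier too low: on the same geometries ωB97M-V/def2-TZVP gives 88.5 kcal/mol.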